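What could the forecaster see, and what could it not? It had the structures and the bonds that change, and it had no number from the calculation. The step as drawn is `COC(=O)[C:1]1=[CH:8][C@H:4]2[C:3](=O)[O:5][C@@H:6]1[C:2](C=O)=[C:11]2C>>COC(=O)[c:1]1[cH:8][cH:4][c:11](C)[c:2](C=O)[cH:6]1.O=[C:3]=[O:5]`. The step drawn here, read from left to right, is a retro-Diels-Alder loss of carbon dioxide from the bicyclic adduct of a 2-pyrone and an alkyne.

What can be read off the drawing? The reactant holds a six-membered carbocycle that runs through C1, C8, C4, C11, C2 and C6. Two of its bonds, C8-C1 and C11-C2, are drawn double. C1 bears the ester group, C2 the aldehyde group and C11 the methyl group. A bridge of C3 and O5 spans the ring from C4 to C6, and C3 also carries a carbonyl oxygen. The bonds C4-C3 and C6-O5 break, C3 leaves with its two oxygens as carbon dioxide, and the carbocycle ends up as a benzene ring.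

The drawing says nothing about cost, and here the forecaster had to reason. The forecaster reasoned that the only cost would be the stretching of two bonds. It judged the payoff of a new benzene ring and a very stable small molecule to be large. The forecaster concluded that the transition state would therefore be early. It reasoned that the ester and the aldehyde would slow the change in the ring only slightly. The forecaster expected a barrier set by that balance and guessed a figure for it. The forecaster expected C6-O5 to be the longer of the two breaking bonds because the carbon-oxygen bond should be the weaker one. It reasoned that delocalization into the remaining diene should ease the departure of oxygen from C6. The forecaster guessed a figure for each of the two lengths.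

A sceptic wants the starting geometry next. The calculation has C4-C3 at 1.56 Å at the reactant end of the path and C6-O5 at 1.46 Å. Is there a true saddle point between the two ends? The optimised structure has a single imaginary frequency of 577i cm-1. What moves in that mode? C4-C3 makes up 47% of the stretching of the two breaking bonds in the imaginary mode, and C6-O5 makes up 53% of the stretching of the two breaking bonds in the imaginary mode.

How long is each bond at the top of the path? The carbon-carbon bond comes first, with the computed structure showing C4-C3 at 1.78 Å at the transition state. The forecast of 2.12 Å for C4-C3 is 0.34 Å longer than the calculated value. The bridge's other end stands as C6-O5 at 1.90 Å. The forecast of 2.26 Å for C6-O5 is 0.36 Å longer than the calculated value.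

Energies need their terms fixed: unless something else is named, an energy here is an enthalpy at ωB97M-V/def2-TZVP on geometries from B3LYP-D3(BJ)/def2-SVP in the gas phase, and a barrier is counted from the minimum at the reactant end of the path. What does the whole step yield? It comes with a reaction energy of -46.5 kcal/mol in enthalpy between the minima at the two ends of the path at ωB97M-V/def2-TZVP//B3LYP-D3(BJ)/def2-SVP in the gas phase. And what is the price of getting over the top? The calculation assigns the step a barrier of 16.6 kcal/mol in enthalpy above the minimum at the reactant end of the path at ωB97M-V/def2-TZVP//B3LYP-D3(BJ)/def2-SVP in the gas phase. The blind forecast of 28.0 kcal/mol for the barrier in enthalpy above the minimum at the reactant end of the path at ωB97M-V/def2-TZVP//B3LYP-D3(BJ)/def2-SVP in the gas phase lies 11.4 kcal/mol over the calculated value.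

Lengths alone leave open how much of each bond is gone, and that question needs a definition: charges are IAO charges and bond orders are Wiberg bond orders in the IAO basis, at B3LYP-D3(BJ)/def2-SVP. The bond order of C4-C3 at the transition state, 0.61, is larger than that of C6-O5, 0.46. What of the bonds in the ring? The saddle point has C8-C1 with a bond order of 1.62 at the transition state and C11-C2 with a bond order of 1.52. The departing unit has O5-C3 with a bond order of 1.42. Does the charge on its oxygen shift? The calculation has O5 with a charge of -0.33 e at the reactant end of the path and O5 with a charge of -0.39 e at the transition state. Its carbon appears as C3 with a charge of 0.52 e at the reactant end of the path and C3 with a charge of 0.54 e at the transition state.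

Where, then, does the transition state stand on the path? C4-C3 has covered 32% of the way to its product bond order, and C6-O5 has covered 48% of the way to its product bond order. On average the two breaking bonds stand at 40% of their change in bond order. The blind forecast that the transition state would be early does not hold: the transition state is central.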